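`O=C[C@H:3]1[CH2:9][C:4](c2ccccc2)=[N:2]1>>O=C/[CH:3]=[N:2]/[C:4](c1ccccc1)=[CH2:9]`

`FC(F)(F)O[C@H:3]1[CH2:9][C:4](c2ccccc2)=[N:2]1>>FC(F)(F)O/[CH:3]=[N:2]/[C:4](c1ccccc1)=[CH2:9]`

The pair shown is made of two reactions of a single class: from left to right as drawn, a four-electron ring opening of a 1-azetine each time.

Same in both: the left-hand side is a four-membered ring of three carbons and one nitrogen, with a carbon-nitrogen double bond in the ring and a phenyl group on the carbon of that double bond. Labels, for later me: N2 and C4 carry the double bond, C4 holds the phenyl group, C9 is the ring methylene next to C4, and C3 links C9 back to N2. The formyl member has this ring with a formyl group as its left-hand side, the trifluoromethoxy member has it with a trifluoromethoxy group.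

The right-hand side of each member is an open chain, with the ring gone: the methylene end C9, then C4 with its phenyl group, then N2, then C3. Bond bookkeeping, one list for both members: C9-C3 breaks, C9-C4 rises to a double bond, N2-C3 rises to a double bond, and C4-N2 drops to a single bond.

The changed group sits on C3 on both sides, directly on an atom whose bonds change. On the left-hand side, C3 is one end of the breaking bond C9-C3. On the right-hand side, C3 is one end of the double bond N2-C3. The formyl member joins its group to C3 through the formyl carbon, the trifluoromethoxy member through oxygen.

The same structures, those optimised at B3LYP-D3(BJ)/def2-SVP, are used at both levels; lower means more negative or less positive, and a lower member is named only where the two differ by more than 1.0 kcal/mol; gas phase and electronic energy are common to the four reaction energies; one definition serves both members: right-hand side less left-hand side, taken between the reactant and the product, each at its lowest located minimum.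

The formyl member's reaction energy at B3LYP/def2-SVP amounts to -3.8 kcal/mol, the trifluoromethoxy member's to -5.7 kcal/mol; the difference comes to 1.9 kcal/mol, and the lower value belongs to the trifluoromethoxy member.

At B3LYP-D3(BJ)/def2-SVP, -4.1 kcal/mol is computed as the reaction energy of the formyl member, -6.8 kcal/mol as that of the trifluoromethoxy member; the trifluoromethoxy member's reaction energy is the lower of the two, by 2.7 kcal/mol.

The difference, the trifluoromethoxy member's reaction energy less the formyl member's, is what a formal exchange would cost or give: the trifluoromethoxy member's reaction forwards together with the formyl member's backwards.

The shifts from B3LYP/def2-SVP to B3LYP-D3(BJ)/def2-SVP are -0.3 kcal/mol (the formyl member) and -1.1 kcal/mol (the trifluoromethoxy member); with its sign, the difference is -1.9 kcal/mol before and -2.7 kcal/mol after the change, 0.8 kcal/mol apart.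

For this class the count runs over 399 pairs, which draw on 336 reactions: a pair's difference changes by a median of 0.3 kcal/mol, against 1.0 kcal/mol for a reaction energy alone, both as sizes; in eight pairs out of ten the change is 0.7 kcal/mol or less; a lower member can be named at B3LYP/def2-SVP in 312 pairs: at B3LYP-D3(BJ)/def2-SVP the same member is lower in 297, the other in 1, and the call is too close in 14; this pair was itself counted.

For a pair of the class that was not counted, take the difference at B3LYP-D3(BJ)/def2-SVP to be its value at B3LYP/def2-SVP: within 0.7 kcal/mol of that value eight times out of ten; in 297 of the 312 ranked pairs the lower member stays the same; for a single reaction energy the median shift is 1.0 kcal/mol, two times the difference's 0.3 kcal/mol or more; the 0.7 kcal/mol reflects how the differences scatter, not how accurate either level is.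

Carried over unchanged, this pair's difference would be off by 0.8 kcal/mol, outside the 0.7 kcal/mol allowed; the trifluoromethoxy member stays the lower member, at B3LYP/def2-SVP and at B3LYP-D3(BJ)/def2-SVP.

How often such an estimate holds was counted on some computed cases of the class; for further cases it may hold less often.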